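In `[C-:4]#[O+:2].C[N:3](O)[C:6](=O)O>>C[N:3](O)[C:4](=[O:2])[C:6](=O)O`, the bonds to be made are C4-C6 and N3-C4, and the bond to be broken is N3-C6. In this step a carbon-carbon bond forms, a carbon-nitrogen bond forms, a carbon-nitrogen bond breaks and a carbon-oxygen triple bond becomes a double bond; the steps of its class, steps that start from two molecules, taken from a public data set and computed anew, all share this pattern of bonds between the same elements. Membership goes by the changing bonds and by which of them share an atom, not by what else the molecules bear; the largest member has 10 non-hydrogen atoms. The two molecules are carbon monoxide, `[C-:4]#[O+:2]`, and a carbamic acid, `C[N:3](O)[C:6](=O)O`. In carbon monoxide C4 is joined to O2 by a triple bond and to nothing else, with the formal negative charge on C4 and the formal positive charge on O2. In the carbamic acid N3 carries a methyl group and a hydroxyl group besides its bond to C6, and C6 carries a carbonyl oxygen and a hydroxyl group besides its bond to N3. Both new bonds end on C4, one at each end of the bond that is lost. C4-O2 drops to a double bond. At the saddle point three of the four labelled atoms form a ring, and the fourth lies outside it. New in the product, `C[N:3](O)[C:4](=[O:2])[C:6](=O)O`, is a pair of adjoining carbonyl carbons: C4 now bears N3, C6 and the carbonyl oxygen O2, C6 bears C4 in place of N3, and no atom carries a formal charge. Barriers from the separated molecules, in electronic energy, in the gas phase, on geometries optimised at B3LYP-D3(BJ)/def2-SVP. This step's barrier reads 59.7 kcal/mol at M06-2X/def2-TZVP and 59.2 kcal/mol at ωB97M-V/def2-TZVP, a move by -0.5 kcal/mol. Of its class 68 steps are computed alike: for them that move has a median of +0.5 kcal/mol, and eight of ten lie between -0.4 kcal/mol and +1.3 kcal/mol: this step lies under the lower end of that span. A small median move, +0.5 kcal/mol: the allowance is what to mind; for a next step of this class computed alike, add the class's median to its barrier at M06-2X/def2-TZVP and allow 0.9 kcal/mol either way for the barrier at ωB97M-V/def2-TZVP: in the class itself that held for eight of ten or more of the steps. Taken as it is, this step's barrier at M06-2X/def2-TZVP misses the one at ωB97M-V/def2-TZVP by 0.5 kcal/mol; with the median added it reads 60.2 kcal/mol and misses by 1.0 kcal/mol: outside the allowance; on this step the median added makes the miss larger, not smaller. This step is one of the 68 steps counted.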